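`O[CH2:5][C@H:9]([C:1]#[CH:4])[CH:6]=[O:3]`

Let us draw the ring in which the bonds change at the saddle point: six atoms, C5, C9, C1, C4, O3 and C6, and we go round it slowly. The starting compound is `O[CH2:5][C@H:9]([C:1]#[CH:4])[CH:6]=[O:3]`. C9 is the central carbon; it carries the ethynyl group through C1, the aldehyde carbon C6 and the hydroxymethyl carbon C5. The alkyne runs from C1 to the terminal carbon C4, and the carbonyl oxygen on C6 is O3.

Now the product, `O[CH2:5][C@H:6]1[O:3][CH:4]=[C:1]=[CH:9]1`. Here O3 is joined to C4, so O3-C4 forms. The hydroxymethyl carbon has left C9 and now stands on C6: C5-C9 breaks and C5-C6 forms. Within the drawn structures, C9-C1 rises to a double bond, the triple bond C1-C4 is drawn as a double bond in the product, and C6-O3 drops to a single bond. What remains is a ring of five atoms, O3, C4, C1, C9 and C6, with C1 holding two double bonds in a row, and the hydroxymethyl group on C6.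

So we have two new bonds, one broken bond and a migrating carbon in the same step. How high is the saddle point above the starting minimum? Where does the product minimum lie against it? And how much does each number move when we keep our geometries and change the functional and the basis set?

Before any energy goes on the board, the convention: what follows is electronic energy at B3LYP-D3(BJ)/def2-SVP in the gas phase wherever nothing else is named, with each barrier counted from the minimum at the reactant end of the path. For the climb the calculation gives a barrier of 65.0 kcal/mol in electronic energy above the minimum at the reactant end of the path at B3LYP-D3(BJ)/def2-SVP in the gas phase. For the other end of the path it gives a reaction energy of 33.1 kcal/mol in electronic energy between the minima at the two ends of the path at B3LYP-D3(BJ)/def2-SVP in the gas phase.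

We take the other functionals one after another. The next one yields a barrier of 64.5 kcal/mol in electronic energy above the minimum at the reactant end of the path at M06-2X/def2-TZVP//B3LYP-D3(BJ)/def2-SVP in the gas phase. Against our starting value, going from B3LYP-D3(BJ)/def2-SVP to M06-2X/def2-TZVP//B3LYP-D3(BJ)/def2-SVP, in electronic energy in the gas phase, moves the barrier, counted from the minimum at the reactant end of the path, by 0.5 kcal/mol, which counts as about the same. For the product end we write a reaction energy of 34.9 kcal/mol in electronic energy between the minima at the two ends of the path at M06-2X/def2-TZVP//B3LYP-D3(BJ)/def2-SVP in the gas phase.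

Then the third functional, for which the calculation gives a barrier of 63.9 kcal/mol in electronic energy above the minimum at the reactant end of the path at ωB97M-V/def2-TZVP//B3LYP-D3(BJ)/def2-SVP in the gas phase. As for the shift, going from B3LYP-D3(BJ)/def2-SVP to ωB97M-V/def2-TZVP//B3LYP-D3(BJ)/def2-SVP, in electronic energy in the gas phase, lowers the barrier, counted from the minimum at the reactant end of the path, by 1.1 kcal/mol. For the product end the board takes a reaction energy of 32.4 kcal/mol in electronic energy between the minima at the two ends of the path at ωB97M-V/def2-TZVP//B3LYP-D3(BJ)/def2-SVP in the gas phase.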